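Exam question: follow the step `C[N:6](C)C.C1CC[CH:4]([F:3])C1>>C[N+:6](C)(C)[CH:4]1CCCC1.[F-:3]` along its path and state where the transition state lies and in what order the bonds change.

The bond N6-C4 forms and the bond C4-F3 breaks. These are the two changes that the drawn structures require. The amine `C[N:6](C)C` carries three methyl groups on N6. The ring of the alkyl halide `[F:3][CH:4]1CCCC1` has five carbon atoms. C4 is one of those ring carbons, and it bears F3 and one hydrogen. On the product side, N6 carries four carbon substituents and a formal positive charge in `C[N+:6](C)(C)[CH:4]1CCCC1`, and F3 stands alone as `[F-]`. The two reactants are neutral, and the two products carry opposite formal charges. No carbon-carbon bond of the ring changes, and the three methyl groups stay on N6. As drawn, from left to right, this step is a Menshutkin reaction (an amine with an alkyl halide).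

Three things stay open from the structures alone: where the transition state lies, how high the barrier stands, and how the two bond changes are ordered. The path is followed here from the reactant end toward the product end, and two conventions are needed for the numbers on it. Unless something else is named, an energy here is an electronic energy at B3LYP-D3(BJ)/ma-def2-SVP (with p functions on hydrogen) in a conductor-like polarizable continuum model of acetonitrile, and a barrier is counted from the complex of the two partners; the geometries were optimised in that medium too. In addition, the bond orders are of Wiberg's kind, in the IAO basis.

Where does the transition state lie? The transition state lies at 46% of the stretch of the path in which the bonds change. The two bonds to look at there are N6-C4 and C4-F3, and at 46% of the stretch of the path in which the bonds change the electronic energy at B3LYP-D3(BJ)/ma-def2-SVP (with p functions on hydrogen) in a conductor-like polarizable continuum model of acetonitrile is 23.7 kcal/mol above the complex of the two partners, with N6-C4 at 2.27 Å (bond order 0.32), C4-F3 at 2.06 Å (0.28).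

How high is the barrier? The calculation gives a barrier of 23.7 kcal/mol in electronic energy above the complex of the two partners at B3LYP-D3(BJ)/ma-def2-SVP (with p functions on hydrogen) in a conductor-like polarizable continuum model of acetonitrile. Beside it stands a barrier of 31.2 kcal/mol in electronic energy above the complex of the two partners at ωB97M-V/def2-TZVP//B3LYP-D3(BJ)/ma-def2-SVP (with p functions on hydrogen) in a conductor-like polarizable continuum model of acetonitrile.

How far along is the transition state, going by its bond changes? Judged by how far the bond changes have come, the transition state is central.

Which of the two bonds has come further at that point? At the transition state, C4-F3 is further along than N6-C4.

Do the two bonds change together or one after the other? Along the path N6-C4 lags behind C4-F3. In terms of the midpoints of the two changes, C4-F3 reaches half of its change at 34% of the stretch of the path in which the bonds change, and N6-C4 reaches half of its change at 58% of that stretch. Along the path the bonds change in one stage.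

The next stop on the path looks again at N6-C4 and C4-F3, and at 76% of the stretch of the path in which the bonds change the electronic energy at B3LYP-D3(BJ)/ma-def2-SVP (with p functions on hydrogen) in a conductor-like polarizable continuum model of acetonitrile is 16.4 kcal/mol above the complex of the two partners, with N6-C4 at 1.95 Å (bond order 0.63), C4-F3 at 2.39 Å (0.07). The point at 76% of that stretch is not the path's end: its energy stands 23.0 kcal/mol above the minimum at the product end of the path. The step has a reaction energy in electronic energy between the minima at the two ends of the path at B3LYP-D3(BJ)/ma-def2-SVP (with p functions on hydrogen) in a conductor-like polarizable continuum model of acetonitrile that comes to -6.6 kcal/mol.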